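I start with the ring of reacting atoms, and to see it I need the step as drawn: `CO/[CH:8]=[CH:3]/[CH:6]=[CH2:2].N#Cc1cccc([CH:7]=[O:4])c1>>CO[C@H:8]1[CH:3]=[CH:6][CH2:2][C@H:7](c2cccc(C#N)c2)[O:4]1`. At the saddle point that ring has six atoms: C2, C6, C3, C8, O4 and C7. I walk around it. C2 is the methylene end of the chain in `[CH2:2]=[CH:6]/[CH:3]=[CH:8]/OC`. C8 is the other end, and it carries the methoxy group. C7 is the aldehyde carbon of `N#Cc1cccc([CH:7]=[O:4])c1`, and O4 is its oxygen. The aryl ring on C7 carries the cyano group.

Now the bonds. Two bonds form: C2-C7 and C8-O4. C7-O4 drops to a single bond. C2-C6 drops to a single bond. C3-C8 drops to a single bond. C6-C3 rises to a double bond. The product is a six-membered ring that holds O4, and C8 there bears two oxygens.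

The step drawn here, read from left to right, is a hetero-Diels-Alder reaction of a diene with a heterodienophile.

The saddle point and the minima on both sides were optimised at B3LYP-D3(BJ)/def2-SVP. Every other level here is a single point on those structures. I have three questions. How high is the barrier at the level that found the saddle point? What does each other level give for it? How far does each of those barriers stand from the first one?

Here the level is B3LYP-D3(BJ)/def2-SVP in the gas phase, energies are told in electronic energy and a barrier is measured from the separated molecules, save where something else is named. This step's numbers are for its exo transition state, which lies above the endo one. I begin with the optimised saddle point, which has a barrier that comes to 15.0 kcal/mol above the separated molecules, in electronic energy at B3LYP-D3(BJ)/def2-SVP in the gas phase. I hold that number as my reference.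

The next single point keeps the same functional and takes another basis set. It yields a barrier that comes to 18.4 kcal/mol above the separated molecules, in electronic energy at B3LYP-D3(BJ)/def2-TZVP//B3LYP-D3(BJ)/def2-SVP in the gas phase. Now the basis set stays and the functional changes. That single point brings a barrier that comes to 19.5 kcal/mol above the separated molecules, in electronic energy at M06-2X/def2-TZVP//B3LYP-D3(BJ)/def2-SVP in the gas phase. Then I return to the original basis set with a third functional. This one has a barrier that comes to 17.6 kcal/mol above the separated molecules, in electronic energy at ωB97X-D/def2-SVP//B3LYP-D3(BJ)/def2-SVP in the gas phase.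

Now the two ends of the step. How far apart do the relaxed molecules of the two sides lie? I keep the same sequence. The optimised minima give a reaction energy of -26.1 kcal/mol between the separate, relaxed molecules of the two sides, in electronic energy at B3LYP-D3(BJ)/def2-SVP in the gas phase. The next single points bring a reaction energy of -19.8 kcal/mol between the separate, relaxed molecules of the two sides, in electronic energy at B3LYP-D3(BJ)/def2-TZVP//B3LYP-D3(BJ)/def2-SVP in the gas phase. After those I have a reaction energy of -28.7 kcal/mol between the separate, relaxed molecules of the two sides, in electronic energy at M06-2X/def2-TZVP//B3LYP-D3(BJ)/def2-SVP in the gas phase. The remaining pair yields a reaction energy of -32.5 kcal/mol between the separate, relaxed molecules of the two sides, in electronic energy at ωB97X-D/def2-SVP//B3LYP-D3(BJ)/def2-SVP in the gas phase.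

Now I set each single point against the barrier at the geometry's own level, in the same sequence. From B3LYP-D3(BJ)/def2-SVP to B3LYP-D3(BJ)/def2-TZVP//B3LYP-D3(BJ)/def2-SVP the barrier, counted from the separated molecules, rises by 3.4 kcal/mol; both barriers are in electronic energy in the gas phase. Next, from B3LYP-D3(BJ)/def2-SVP to M06-2X/def2-TZVP//B3LYP-D3(BJ)/def2-SVP the barrier, counted from the separated molecules, rises by 4.5 kcal/mol; both barriers are in electronic energy in the gas phase. Finally, from B3LYP-D3(BJ)/def2-SVP to ωB97X-D/def2-SVP//B3LYP-D3(BJ)/def2-SVP the barrier, counted from the separated molecules, rises by 2.6 kcal/mol; both barriers are in electronic energy in the gas phase.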